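A first look at the structures settles on one swap: `C[Si](C)(C)Oc1cc[c:7]([N+:2]#[C-:4])cc1>>C[Si](C)(C)Oc1cc[c:7]([C:4]#[N:2])cc1`. As drawn, from left to right, this step is a rearrangement of an isocyanide to a nitrile. On the left the ring carbon C7 carries N2, and N2 is triple-bonded to the terminal carbon C4. On the right C7 carries C4, and C4 is triple-bonded to N2. C7-C4 forms and C7-N2 breaks in this step. The siloxy oxygen stays para to C7 on the six-membered ring, and nothing changes at the silicon or on its three methyl groups.

The forecaster thought of this as the aryl group walking across the carbon-nitrogen unit. It reasoned that the triple bond would come along as a spectator that merely rotates. It pictured a triangular transition state. The forecaster expected C7 to sit above the middle of the carbon-nitrogen bond and to be weakly bonded to both ends.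

How high should the barrier be? The forecaster argued that a strong carbon-nitrogen sigma bond would have to be largely broken on the way up. That breaking should set the price of the step. The forecaster reasoned that the pi system of the ring should lend the bridged structure some support. The forecaster judged that the para siloxy group would act as an electron donor, and it expected that donor to ease the departure of N2. That help should trim the barrier a little. The forecaster concluded with a single figure for the barrier.

What should the two changing bonds look like at the top of the climb? The forecaster expected C7-N2 to be stretched well beyond a normal length. It expected C7-C4 to be still long at that point. The forecaster pictured a roughly symmetric bridge between the two. The forecaster assumed that the nitrile would be much more stable than the isocyanide. It reasoned that so large a driving force should push the bridge toward the reactant side. The forecaster concluded that the transition state would be early.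

Now to the calculation. Before any energy, the ground rules: barriers are counted from the reactant at its lowest located minimum; unless something else is named they are given in electronic energy, in the gas phase, at B3LYP-D3(BJ)/def2-TZVP//B3LYP-D3(BJ)/def2-SVP. The overall step comes with a -21.8 kcal/mol reaction energy in electronic energy between the separate, relaxed molecules of the two sides at B3LYP-D3(BJ)/def2-TZVP//B3LYP-D3(BJ)/def2-SVP in the gas phase. To get across, the molecule has to clear a barrier in electronic energy above the reactant at its lowest located minimum at B3LYP-D3(BJ)/def2-TZVP//B3LYP-D3(BJ)/def2-SVP in the gas phase that comes to 38.8 kcal/mol. The blind forecast of 37.0 kcal/mol for the barrier in electronic energy above the reactant at its lowest located minimum at B3LYP-D3(BJ)/def2-TZVP//B3LYP-D3(BJ)/def2-SVP in the gas phase was 1.8 kcal/mol too low, which counts as a hit.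

The path runs in one stage. On the nitrogen side the calculation starts from C7-N2 at 1.38 Å at the reactant end of the path. Then comes C7-N2 at 1.81 Å at the transition state. The forecast of 1.80 Å for C7-N2 was 0.01 Å too short, which counts as a hit. On the carbon side stands C7-C4 at 1.62 Å. The forecast of 1.90 Å for C7-C4 was 0.28 Å too long. The path ends with C7-C4 at 1.43 Å at the product end of the path.

Two terms need pinning down next: by bond order is meant the Wiberg bond order in the IAO basis, by charge the IAO charge, at B3LYP-D3(BJ)/def2-SVP. The optimised structure has C7-C4 with a bond order of 0.72 at the transition state and C7-N2 with a bond order of 0.42. Read as progress, C7-C4 has made 65% of its change in bond order, and C7-N2 has made 62% of its change in bond order. On average the two forming and breaking bonds stand at 63% of their change in bond order. The blind forecast that the transition state would be early does not hold: this is a late transition state.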